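Which bonds have to go, and which have to appear, in `N#C[C:4]1=[C:11](C#N)[C@H:6]2[CH2:7][CH2:3][C@@H:10]1[CH:1]=[C:9]2c1cccc(Cl)c1>>N#C[c:4]1[c:11](C#N)[cH:6][c:9](-c2cccc(Cl)c2)[cH:1][cH:10]1.[CH2:7]=[CH2:3]`? Reading the labels across the arrow, C6-C7 and C10-C3 break, and C3-C7 rises to a double bond in the ethene that leaves. The ring carrying cyano groups on C4 and C11 and the chlorinated benzene ring on C9 ends up as an arene. The step drawn here, read from left to right, is a retro-Diels-Alder loss of an alkene from a bicyclooctadiene to an arene.

Two questions stay open. How high is the saddle point between these structures? And what does that height mean once the kind of energy and the method can each differ? Unless something else is named, an energy here is an electronic energy at ωB97M-V/def2-TZVP on geometries from B3LYP-D3(BJ)/def2-SVP in the gas phase, and a barrier is counted from the reactant at its lowest located minimum. On that convention, the step has to pass a 36.7 kcal/mol barrier in electronic energy above the reactant at its lowest located minimum at ωB97M-V/def2-TZVP//B3LYP-D3(BJ)/def2-SVP in the gas phase.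

What happens to that figure when vibrations enter? Zero-point energy is the vibrational energy that a molecule keeps in its lowest vibrational state. Adding this term, the calculation arrives at a 33.7 kcal/mol barrier in electronic energy with zero-point energy above the reactant at its lowest located minimum at ωB97M-V/def2-TZVP//B3LYP-D3(BJ)/def2-SVP in the gas phase. Enthalpy comes next, with a 34.1 kcal/mol barrier in enthalpy above the reactant at its lowest located minimum at ωB97M-V/def2-TZVP//B3LYP-D3(BJ)/def2-SVP in the gas phase. The step then shows a 33.5 kcal/mol barrier in free energy (harmonic, 1 atm) above the reactant at its lowest located minimum at ωB97M-V/def2-TZVP//B3LYP-D3(BJ)/def2-SVP in the gas phase. What do the low modes do? Their treatment gives a 33.5 kcal/mol barrier in free energy (low modes after Grimme, 1 atm) above the reactant at its lowest located minimum at ωB97M-V/def2-TZVP//B3LYP-D3(BJ)/def2-SVP in the gas phase. And the standard state? The computed values are a 33.5 kcal/mol barrier in free energy (harmonic, 1 M) above the reactant at its lowest located minimum at ωB97M-V/def2-TZVP//B3LYP-D3(BJ)/def2-SVP in the gas phase and, with the low modes treated as before, a 33.5 kcal/mol barrier in free energy (low modes after Grimme, 1 M) above the reactant at its lowest located minimum at ωB97M-V/def2-TZVP//B3LYP-D3(BJ)/def2-SVP in the gas phase.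

The method that supplied the geometries can be asked the same thing. Going from electronic energy to electronic energy with zero-point energy at B3LYP-D3(BJ)/def2-SVP in the gas phase lowers the barrier, counted from the reactant at its lowest located minimum, by 3.0 kcal/mol. Going from electronic energy to enthalpy at B3LYP-D3(BJ)/def2-SVP in the gas phase lowers the barrier, counted from the reactant at its lowest located minimum, by 2.6 kcal/mol. Going from electronic energy to free energy (harmonic, 1 atm) at B3LYP-D3(BJ)/def2-SVP in the gas phase lowers the barrier, counted from the reactant at its lowest located minimum, by 3.2 kcal/mol.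

What remains to be known is how much the electronic method itself moves the figure, with the structures held still. Keeping the structures of the saddle point and of the minima on both sides as B3LYP-D3(BJ)/def2-SVP gave them, the barrier in electronic energy above the reactant at its lowest located minimum in the gas phase is 30.9 kcal/mol at B3LYP-D3(BJ)/def2-SVP, 32.0 kcal/mol at B3LYP/6-31G(d), 37.7 kcal/mol at ωB97X-D/6-311+G(d,p), 39.7 kcal/mol at ωB97X-D/def2-SVP and 36.7 kcal/mol at ωB97M-V/def2-TZVP. Each value can also be set against the method of the geometries. Going from B3LYP-D3(BJ)/def2-SVP to B3LYP/6-31G(d)//B3LYP-D3(BJ)/def2-SVP, in electronic energy in the gas phase, raises the barrier, counted from the reactant at its lowest located minimum, by 1.1 kcal/mol. Going from B3LYP-D3(BJ)/def2-SVP to ωB97X-D/6-311+G(d,p)//B3LYP-D3(BJ)/def2-SVP, in electronic energy in the gas phase, raises the barrier, counted from the reactant at its lowest located minimum, by 6.8 kcal/mol. Going from B3LYP-D3(BJ)/def2-SVP to ωB97X-D/def2-SVP//B3LYP-D3(BJ)/def2-SVP, in electronic energy in the gas phase, raises the barrier, counted from the reactant at its lowest located minimum, by 8.8 kcal/mol.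

Where does the step lead? The step has a reaction energy in electronic energy between the minima at the two ends of the path at B3LYP-D3(BJ)/def2-SVP in the gas phase that comes to 0.2 kcal/mol. It also has a reaction energy in electronic energy between the minima at the two ends of the path at ωB97M-V/def2-TZVP//B3LYP-D3(BJ)/def2-SVP in the gas phase that comes to 3.4 kcal/mol.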